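At the reactant end of the path no bond has started to change, and the two partners stand as drawn on the left of this reaction: `[CH:2]#[N+:5][CH2-:4].CC(=O)[C:7]1=[CH:9]C(=O)C=CC1=O>>CC(=O)[C@:7]12C(=O)C=CC(=O)[C@H:9]1[CH2:4][N:5]=[CH:2]2`.

The step drawn here, read from left to right, is a 1,3-dipolar cycloaddition of a nitrile ylide to an alkene.

What is the ylide in this step? It is the parent nitrile ylide, a chain of three heavy atoms that bears nothing but hydrogen. C2 is a terminal carbon with one hydrogen, joined to N5 by a triple bond. N5 carries a formal positive charge. C4 is a methylene end with a formal negative charge, joined to N5 by a single bond.

What is the alkene? It is a benzoquinone with an acetyl group on its ring. The six-membered ring holds two ketone carbonyl groups opposite each other and two carbon-carbon double bonds. The double bond that reacts joins C7 and C9. The other one, between two ring carbons with one hydrogen each, stays untouched in this step.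

What stands on the alkene carbons? C7 has no hydrogen: it carries the acetyl group and is also bonded to a ring carbonyl carbon. C9 carries one hydrogen and is bonded to the other ring carbonyl carbon. As drawn, then, C7 has two carbonyl carbons attached and C9 has one.

Which bonds change? Two bonds form, C2-C7 and C4-C9. The terminal carbon C2 goes to the acetyl-bearing C7, and the methylene carbon C4 goes to the hydrogen-bearing C9. C7-C9 drops to a single bond. No atom is lost, and every atom of both partners ends up in one molecule.

What does the product look like? It has a new five-membered ring made of C7, C2, N5, C4 and C9, fused to the six-membered ring along the bond between C7 and C9. In that new ring N5 is an imine nitrogen, doubly bonded to C2, and C4 is a methylene group between N5 and C9. The formal charges are gone. C7 is now a quaternary carbon bearing the acetyl group, and C9 keeps its hydrogen. Both ring carbonyl groups and the untouched double bond remain in the six-membered ring.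

A bond's progress is the share made of its change in Wiberg bond order from end to end of the path; the energies, electronic, in the gas phase, at B3LYP-D3(BJ)/def2-SVP, count from the complex of the two partners. 1.3 kcal/mol is the barrier, -55.0 kcal/mol the reaction energy. The saddle point has C2-C7 at 2.52 Å (bond order 0.15) and C4-C9 at 2.39 Å (bond order 0.24).

15%: so far, on the mean, the two forming bonds have come at the saddle point; over 166 steps of the class, computed alike, the median is 23%, and the middle eight tenths run from 17% to 27%: this step lies under the lower end of that span. Halved at the median of their reaction energies, -61.9 kcal/mol, these steps show a median of 22% at the saddle points of the more downhill half and of 24% in the other half: in this class the bonds have come less far at the saddle points of the more downhill steps; this step is of the less downhill half. Taken class by class, 87 classes computed alike: the classes' saddle points lie at a median of 27% in the third with the most downhill median reaction energies (-107.9 kcal/mol to -31.5 kcal/mol), 39% in the middle third, 51% in the third at the uphill end (-9.5 kcal/mol to +39.7 kcal/mol); this step's class, at -61.9 kcal/mol, belongs to the first third; for related steps textbooks know this direction, the more downhill the earlier the saddle point, as the Hammond postulate. Within 6 points of the median of this step's class: there lie eight of ten or more of its steps, and so much a next step of the class has to allow for; less far the more downhill that next step is. For steps of this kind the more reliable ωB97M-V/def2-TZVP puts the reaction energy about 8 kcal/mol lower than B3LYP-D3(BJ)/def2-SVP does, which would make it about -63 kcal/mol for this step. At ωB97M-V/def2-TZVP the median reaction energy for this step's class would be about -70 kcal/mol in place of -61.9 kcal/mol.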